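Begin at the metal, and take the whole step in at once: `[CoH:4]<-1(<-[P:5](c2ccccc2)(c2ccccc2)c2ccccc2)(<-[C-:1]#[O+])(<-[C-]#[O+])<-[CH:6](=[CH2:2]1)OC(CC1=C(O)C(c2ccccc2C1=O)=O)=O>>[Co:4](<-[P:5](c1ccccc1)(c1ccccc1)c1ccccc1)([CH2:2][CH2:6]OC(CC1=C(C(c2c(C1=O)cccc2)=O)O)=O)(<-[C-:1]#[O+])<-[C-]#[O+]`. In the starting complex Co4 carries triphenylphosphine and two carbon monoxide ligands. What else do you find on cobalt? Hydride H4 sits directly on Co4, and the alkene C2-C6 lies on the metal through both of its carbons. C2 is a bare methylene at the end of that alkene, while C6 carries the oxygen of an ester, whose acid part ends in a hydroxynaphthoquinone. Carbonyl C1 is the ligand to keep an eye on among the spectators.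

Which atoms move? C6-H4 forms while Co4-H4 and Co4-C6 turn into an agostic contact. And what does the end structure hide from you? Though it is not drawn, at the end H4 and C6 are still held by Co4, an agostic contact. What name do you give all this? What happens here is an insertion of an alkene into a cobalt-hydrogen bond that gives the linear alkyl. How do the ligands sit around the metal? At the start P5 stands opposite H4 on Co4, and at the end it stands beside H4. Where does this stand in the larger chemistry? This is a single step of the cycle, from a complex treated as formed.

Now for what the drawing leaves open. Which spin state do you assign? All three points were computed with paired spins, as a singlet. How many ligand arrangements enter the calculation? One arrangement of the ligands was computed. What about the quinone and its hydroxyl group? No other reactive group of the molecule was examined. And where do the shapes come from? The neural network potential OrbMol v2 gave both energies and geometries; OrbMol v2 aims to copy ωB97M-V/def2-TZVPD, and a small network taught at that level on similar steps corrected both geometries and energies.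

So let us follow the shape. How does the alkene meet the hydride? The alkene starts turned across the bond from Co4 to H4 and has not fully lined up at the saddle point. What happens on the way to H4 leaving the metal? Co4-H4 passes from 1.46 Å in the reactant form to 1.50 Å in the transition state and to 1.75 Å in the product form. And the carbon that receives it? Co4-C6 is 2.01 Å in the reactant form, 2.09 Å in the transition structure and 2.21 Å in the product form. How far has the new bond come? At the transition state C6-H4 is 1.61 Å, in the product form 1.16 Å. What becomes of the alkene itself? At the transition state C6-C2 is 1.40 Å; it is 1.39 Å in the reactant form and 1.49 Å in the product form. Where does its methylene end up? Co4-C2 goes from 2.04 Å in the transition state to 1.96 Å in the product form. What do the angles in the ring of Co4, C2, C6 and H4 tell you at the top? At the transition state the angle C2-Co4-H4 comes to 88°, and at the transition state the angle Co4-H4-C6 comes to 85°. Does the spectator carbonyl take part? Co4-C1 is 1.78 Å in the reactant form, 1.80 Å in the transition state and 1.75 Å in the product form.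

Last come the energies. Counting starts at the first minimum, with gas-phase electronic energy. The path runs through a saddle point 9.2 kcal/mol above the start. The barrier is that of one initial conformer. Where does the step finish? End minus start comes to -0.2 kcal/mol, and the two count as level. What about the vibrations of the atoms? Zero-point energy is missing from the electronic energies, and a hydrogen moves in this step. The calculation did not choose which carbon ends on cobalt; the drawing set it.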